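What could the forecaster see, and what not? It had the two reactants, `[H]/N=[CH:3]\[CH3:6]` and `N[NH:4]N`, the two products, `[CH4:6]` and `[H]/N=[CH:3]\[N:4](N)N`, and the list of bonds that change. It had no geometry of the saddle point and no energy. As drawn, C6-H4 forms and C3-N4 forms, while N4-H4 breaks and C6-C3 breaks. The reacting atoms C3, C6, H4 and N4 close a ring of four atoms at the transition state.

What has to be known to guess a barrier from that? The forecaster reasoned that an exchange which cleaves a single bond between two carbons inside a four-membered arrangement should be very costly. It thought that a methyl carbon would be a poor bridging atom because it brings no lone pair. The forecaster argued that the double bond at C3 could take up electron density, and that the lone pair on N4 could begin to donate into C3. It expected the bent partial bonds of the small ring to outweigh that help. On the position of the transition state, the forecaster reasoned that the bonds traded on each side should roughly cancel, so it expected a central transition state. It expected C3-N4 to be long there, and it expected N4-H4 to be stretched with the hydrogen partway to C6.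

Bond orders (Wiberg, IAO basis) and IAO charges are ours, at B3LYP-D3(BJ)/def2-SVP on the geometries of the RGD1 data set. The saddle point and the energies are that set's own: electronic energies at B3LYP-D3/TZVP in the gas phase, each side as the set optimised it, each molecule on its own. The set assigned the saddle point to this reaction with a trained classifier, and it reports no path followed from it at a DFT level.

How close have C3 and N4 come at the saddle point? The optimised structure has C3-N4 measuring 1.58 Å at the transition state. On this forming bond, the forecast of 1.95 Å for C3-N4 came out 0.37 Å too long. And how much has the hydrogen let go of its nitrogen? The same structure shows N4-H4 measuring 1.09 Å. The forecast of 1.35 Å for N4-H4 came out 0.26 Å too long. The other two distances complete the ring: C6-C3 measuring 2.33 Å and C6-H4 measuring 1.79 Å.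

Lengths alone do not say how much bonding is left, and for that the bond orders are needed. Among the forming bonds, the bond order of C3-N4 at the transition state, 0.78, is larger than that of C6-H4, 0.18. Among the breaking ones, the bond order of N4-H4 at the transition state, 0.65, is larger than that of C6-C3, 0.31. How far has each bond come? For the pair at C3: C6-C3 has made 70% of its change in bond order at the transition state, and C3-N4 has made 69% of its change in bond order. For the pair at H4: N4-H4 has made 29% of its change in bond order, and C6-H4 has made 19% of its change in bond order. What does that give for the four as a whole? In the calculation, on average the four forming and breaking bonds stand at 47% of their change in bond order. As to where the saddle point stands between the two sides, the blind forecast that the transition state would be central holds: this is a central transition state.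

The energies come next. Between the two sides the calculation finds a -9.1 kcal/mol reaction energy. The way back has an 81.6 kcal/mol reverse barrier above the separate products. How high is the forward climb? It comes out as a 72.5 kcal/mol barrier above the separate reactants. Concerning that height, the blind forecast of 70.0 kcal/mol for the barrier came out 2.5 kcal/mol too low.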